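Which bonds have to go when `C[c:5]1[n:7][n:9](-c2ccccc2)[c:1](=O)[o:4]1>>C[C:5]#[N+:7][N-:9]c1ccccc1.O=[C:1]=[O:4]` is read from left to right?

Two bonds have to break, C5-O4 and N9-C1, and no pair of atoms that stands apart on the left is joined on the right. The step drawn here, read from left to right, is a loss of carbon dioxide from a 1,3,4-oxadiazol-2(3H)-one to a nitrile imine. The left side is one molecule, a five-membered ring of two carbon atoms, two nitrogen atoms and one oxygen atom, and it carries no formal charge. C1 bears a carbonyl oxygen outside the ring, C5 a methyl group and N9 a phenyl group. Cutting C5-O4 and N9-C1 opens the ring at two places, so it parts into two fragments: one holds C1 and O4, the other holds C5, N7 and N9. The right side is therefore two molecules. One is carbon dioxide, `O=[C:1]=[O:4]`, in which C1-O4 rises to a double bond. The other is the open chain of the nitrile imine, `C[C:5]#[N+:7][N-:9]c1ccccc1`. With C5-O4 gone, C5 is drawn with a triple bond to N7, and N7 bears a positive formal charge. With N9-C1 gone, N9 bears a negative formal charge, and the chain as a whole is neutral.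

The level is B3LYP-D3(BJ)/def2-SVP in the gas phase, for geometries and harmonic frequencies too; for both reaction energies the reactant side's energy is taken off the product side's: a difference between the separate, relaxed molecules of the two sides; the class is one in which one molecule becomes two; 298.15 K, every species an ideal gas at 1 atm. In electronic energy the reaction energy is 44.8 kcal/mol, in free energy 28.4 kcal/mol: this step's correction comes to -16.4 kcal/mol. -13.8 kcal/mol is the entropy term by itself: splitting one molecule into two trades vibration for translation and rotation; zero-point energy and thermal enthalpy make up the other -2.6 kcal/mol of the correction. Over 8,144 computed steps of every class in which one molecule becomes two (up to 24 non-hydrogen atoms), the median of the corrections is -15.1 kcal/mol and four in five fall between -17.1 kcal/mol and -13.3 kcal/mol; for a step whose class is not counted, that gives: electronic reaction energy less 15.1 kcal/mol, margin 2.0 kcal/mol. That margin comes from the steps counted, most of which lose a small molecule, and does not hold for every class: many steps that split a molecule take off about 18 kcal/mol. Set apart as this class, 111 counted steps show a median correction of -16.4 kcal/mol, with -16.9 kcal/mol to -15.7 kcal/mol for four in five; the step told here stands inside that range. For a further step of the class: take 16.4 kcal/mol off its electronic reaction energy to obtain the one in free energy; margin 0.7 kcal/mol, that range's farthest reach from its median; the margins told here describe the correction's spread, not the reaction energy's accuracy. On this step the coarser rule gives 29.7 kcal/mol against 28.4 kcal/mol computed: 1.3 kcal/mol apart, inside the coarser rule's margin of 2.0 kcal/mol. With the class's median, 44.8 kcal/mol less 16.4 kcal/mol, the estimate for this step, 28.4 kcal/mol, meets the computed value to the tenth; on this step the class's rule is the closer of the two.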